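Here is the reaction as drawn: `C=C[N:8]=[N+:3]=[N-:2].CC(=O)OC[C:5]#[C:9]C>>C=C[n:8]1[n:3][n:2][c:5](COC(C)=O)[c:9]1C`. On the left, a vinyl group sits directly on N8, the azide nitrogen at the inner end, with N3 in the middle and N2 at the free end. In the alkyne, C9 carries a plain methyl group, and C5 carries a methylene that leads through oxygen to an acetate. On the right, the atoms N8, N3, N2, C5 and C9 make up one five-membered ring, with the vinyl group still on N8 and both carbon substituents still in place. Two bonds form, N8-C9 and N2-C5. As drawn, from left to right, this step is a 1,3-dipolar cycloaddition of an azide to an alkyne.

A synthetic chemist picking up a paper wants a figure for this step, and every barrier in a paper belongs to some level. The saddle point and the minima on both sides were optimised at B3LYP-D3(BJ)/def2-SVP, and every other level here is a single point on those geometries. How high is the barrier at the level of the optimisation? What figure does each of the other levels put on the same saddle point? What does each one say about the reaction energy? For the energies, what follows is electronic energy at B3LYP-D3(BJ)/def2-SVP in the gas phase, with each barrier counted from the separated molecules, wherever nothing else is named.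

The starting figure is a barrier of 13.5 kcal/mol at B3LYP-D3(BJ)/def2-SVP in the gas phase, in electronic energy, above the separated molecules. The first single point gives a barrier of 18.5 kcal/mol at B3LYP/6-31G(d)//B3LYP-D3(BJ)/def2-SVP in the gas phase, in electronic energy, above the separated molecules. Swapping the basis set brings a barrier of 19.6 kcal/mol at B3LYP/def2-SVP//B3LYP-D3(BJ)/def2-SVP in the gas phase, in electronic energy, above the separated molecules. Another functional and its own correction term give a barrier of 13.7 kcal/mol at PBE0-D3(BJ)/def2-SVP//B3LYP-D3(BJ)/def2-SVP in the gas phase, in electronic energy, above the separated molecules. Next in line comes a barrier of 19.8 kcal/mol at M06-2X/6-311+G(d,p)//B3LYP-D3(BJ)/def2-SVP in the gas phase, in electronic energy, above the separated molecules. The final single point gives a barrier of 21.6 kcal/mol at ωB97X-D/def2-TZVP//B3LYP-D3(BJ)/def2-SVP in the gas phase, in electronic energy, above the separated molecules.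

Now the other end of the path, the finished ring against the two starting molecules. The level of the optimisation gives a reaction energy of -74.5 kcal/mol at B3LYP-D3(BJ)/def2-SVP in the gas phase, in electronic energy, between the separate, relaxed molecules of the two sides. The first two single points give a reaction energy of -68.4 kcal/mol at B3LYP/6-31G(d)//B3LYP-D3(BJ)/def2-SVP in the gas phase, in electronic energy, between the separate, relaxed molecules of the two sides and a reaction energy of -67.1 kcal/mol at B3LYP/def2-SVP//B3LYP-D3(BJ)/def2-SVP in the gas phase, in electronic energy, between the separate, relaxed molecules of the two sides. The third and fourth give a reaction energy of -83.1 kcal/mol at PBE0-D3(BJ)/def2-SVP//B3LYP-D3(BJ)/def2-SVP in the gas phase, in electronic energy, between the separate, relaxed molecules of the two sides and a reaction energy of -73.9 kcal/mol at M06-2X/6-311+G(d,p)//B3LYP-D3(BJ)/def2-SVP in the gas phase, in electronic energy, between the separate, relaxed molecules of the two sides. The final one gives a reaction energy of -73.0 kcal/mol at ωB97X-D/def2-TZVP//B3LYP-D3(BJ)/def2-SVP in the gas phase, in electronic energy, between the separate, relaxed molecules of the two sides.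

Back to the barrier, with each single point set against the starting figure, in the same order as before. For the first one, going from B3LYP-D3(BJ)/def2-SVP to B3LYP/6-31G(d)//B3LYP-D3(BJ)/def2-SVP, in electronic energy in the gas phase, raises the barrier, counted from the separated molecules, by 5.0 kcal/mol. For the second, going from B3LYP-D3(BJ)/def2-SVP to B3LYP/def2-SVP//B3LYP-D3(BJ)/def2-SVP, in electronic energy in the gas phase, raises the barrier, counted from the separated molecules, by 6.1 kcal/mol. The third is the one with the correction term: going from B3LYP-D3(BJ)/def2-SVP to PBE0-D3(BJ)/def2-SVP//B3LYP-D3(BJ)/def2-SVP, in electronic energy in the gas phase, moves the barrier, counted from the separated molecules, by 0.2 kcal/mol: the two values count as about the same. For the fourth, going from B3LYP-D3(BJ)/def2-SVP to M06-2X/6-311+G(d,p)//B3LYP-D3(BJ)/def2-SVP, in electronic energy in the gas phase, raises the barrier, counted from the separated molecules, by 6.3 kcal/mol. For the final single point, going from B3LYP-D3(BJ)/def2-SVP to ωB97X-D/def2-TZVP//B3LYP-D3(BJ)/def2-SVP, in electronic energy in the gas phase, raises the barrier, counted from the separated molecules, by 8.1 kcal/mol.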